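`C1CC1/[CH:4]=[CH:9]/[CH:1]=[CH2:3].C/[CH:8]=[CH:6]/[N+](=O)[O-]`

C4 carries a cyclopropyl group and stands at one end of a chain of four carbons, C4, C9, C1 and C3; the other end, C3, is a methylene end. The double bonds of that chain are C9-C4 and C3-C1. In the second molecule C6 bears the nitro group, C8 bears a methyl group, and a double bond joins the two. As drawn, the step is `C1CC1/[CH:4]=[CH:9]/[CH:1]=[CH2:3].C/[CH:8]=[CH:6]/[N+](=O)[O-]>>C[C@H:8]1[C@@H:4](C2CC2)[CH:9]=[CH:1][CH2:3][C@@H:6]1[N+](=O)[O-]`. As drawn, from left to right, this step is a Diels-Alder reaction.

Two bonds form. C3-C6 forms between the methylene end and the nitro-bearing carbon, and C4-C8 forms between the cyclopropyl-bearing carbon and the methyl-bearing carbon. C1-C9 rises to a double bond. C3-C1 drops to a single bond, C9-C4 drops to a single bond, and C6-C8 drops to a single bond. The product holds a six-membered carbon ring with the cyclopropyl group on C4, the methyl group on C8 and the nitro group on C6.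

The saddle point and the minima on both sides were optimised at B3LYP-D3(BJ)/def2-SVP, and every other level named here is a single point on those geometries. At the saddle point the reacting atoms form a ring of six atoms, and the shape is exo. How high is the barrier at the level of the geometries? What does each other level give on the same structures, and how far does each number lie from the first?

The setting, unless another is named: electronic energy, B3LYP-D3(BJ)/def2-SVP, the gas phase, with a barrier measured from the separated molecules. The optimised saddle point carries a barrier that comes to 10.1 kcal/mol above the separated molecules, in electronic energy at B3LYP-D3(BJ)/def2-SVP in the gas phase. One single point changes the basis set alone and yields a barrier that comes to 14.6 kcal/mol above the separated molecules, in electronic energy at B3LYP-D3(BJ)/def2-TZVP//B3LYP-D3(BJ)/def2-SVP in the gas phase. A different functional in that basis set yields a barrier that comes to 11.7 kcal/mol above the separated molecules, in electronic energy at PBE0-D3(BJ)/def2-TZVP//B3LYP-D3(BJ)/def2-SVP in the gas phase. A third functional in that basis set brings a barrier that comes to 16.4 kcal/mol above the separated molecules, in electronic energy at ωB97M-V/def2-TZVP//B3LYP-D3(BJ)/def2-SVP in the gas phase. The remaining two levels share a second basis set. One of them yields a barrier that comes to 12.8 kcal/mol above the separated molecules, in electronic energy at M06-2X/6-311+G(d,p)//B3LYP-D3(BJ)/def2-SVP in the gas phase, and the other brings a barrier that comes to 15.7 kcal/mol above the separated molecules, in electronic energy at ωB97X-D/6-311+G(d,p)//B3LYP-D3(BJ)/def2-SVP in the gas phase.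

Now the reaction energies, in the same order of levels. The level of the geometries yields a -43.5 kcal/mol reaction energy between the separate, relaxed molecules of the two sides, in electronic energy at B3LYP-D3(BJ)/def2-SVP in the gas phase. The change of basis set alone brings a -35.2 kcal/mol reaction energy between the separate, relaxed molecules of the two sides, in electronic energy at B3LYP-D3(BJ)/def2-TZVP//B3LYP-D3(BJ)/def2-SVP in the gas phase. The two other functionals in that basis set yield a -46.3 kcal/mol reaction energy between the separate, relaxed molecules of the two sides, in electronic energy at PBE0-D3(BJ)/def2-TZVP//B3LYP-D3(BJ)/def2-SVP in the gas phase and a -46.1 kcal/mol reaction energy between the separate, relaxed molecules of the two sides, in electronic energy at ωB97M-V/def2-TZVP//B3LYP-D3(BJ)/def2-SVP in the gas phase. The pair in the second basis set yields a -47.0 kcal/mol reaction energy between the separate, relaxed molecules of the two sides, in electronic energy at M06-2X/6-311+G(d,p)//B3LYP-D3(BJ)/def2-SVP in the gas phase and a -47.6 kcal/mol reaction energy between the separate, relaxed molecules of the two sides, in electronic energy at ωB97X-D/6-311+G(d,p)//B3LYP-D3(BJ)/def2-SVP in the gas phase.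

What separates each barrier from that of the geometry's own level? For the change of basis set alone, in electronic energy in the gas phase, the change from B3LYP-D3(BJ)/def2-SVP to B3LYP-D3(BJ)/def2-TZVP//B3LYP-D3(BJ)/def2-SVP raises the barrier, counted from the separated molecules, by 4.5 kcal/mol. For the next functional in that basis set, in electronic energy in the gas phase, the change from B3LYP-D3(BJ)/def2-SVP to PBE0-D3(BJ)/def2-TZVP//B3LYP-D3(BJ)/def2-SVP raises the barrier, counted from the separated molecules, by 1.6 kcal/mol. For the third, in electronic energy in the gas phase, the change from B3LYP-D3(BJ)/def2-SVP to ωB97M-V/def2-TZVP//B3LYP-D3(BJ)/def2-SVP raises the barrier, counted from the separated molecules, by 6.3 kcal/mol. In the second basis set, in electronic energy in the gas phase, the change from B3LYP-D3(BJ)/def2-SVP to M06-2X/6-311+G(d,p)//B3LYP-D3(BJ)/def2-SVP raises the barrier, counted from the separated molecules, by 2.7 kcal/mol. For the remaining level, in electronic energy in the gas phase, the change from B3LYP-D3(BJ)/def2-SVP to ωB97X-D/6-311+G(d,p)//B3LYP-D3(BJ)/def2-SVP raises the barrier, counted from the separated molecules, by 5.6 kcal/mol.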